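`C[C:9]1(C)[CH2:1][N:2](C(F)F)[C:6]1=O`

The bonds at stake are C9-C6 and C1-N2, both in the four-membered ring of the drawing: `C[C:9]1(C)[CH2:1][N:2](C(F)F)[C:6]1=O>>C[C:9](C)=[CH2:1].O=[C:6]=[N:2]C(F)F`. Both break.

The step drawn here, read from left to right, is a [2+2] cycloreversion of a beta-lactam to an alkene and an isocyanate.

What sits on the reacting atoms? C9 carries two methyl groups, C1 is a methylene carbon, C6 is the carbonyl carbon, and N2 bears the difluoromethyl group. C9 and C1 stay joined, and C9-C1 rises to a double bond in the alkene `C=C(C)C`. N2 and C6 stay joined as well, and N2-C6 rises to a double bond in the isocyanate `O=[C:6]=[N:2]C(F)F`. The carbonyl oxygen stays on C6 throughout.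

Is there an intermediate between the ring and the two separate molecules? In the calculation, the path has a single stage.

How long are the two breaking bonds at the saddle point? The ring starts with C9-C6 at 1.55 Å at the reactant end of the path and C1-N2 at 1.47 Å. The structure with a single imaginary frequency of 612i cm-1 has 1.88 Å for C9-C6 and 2.24 Å for C1-N2 at the transition state.

Which of the two has gone further in electronic terms? By bond order is meant the Wiberg bond order in the IAO basis, by charge the IAO charge, at B3LYP-D3(BJ)/def2-SVP. The bond order of C1-N2 at the transition state, 0.20, is smaller than that of C9-C6, 0.46. C9-C6 stands at 49% of its change in bond order at the transition state, and C1-N2 stands at 79% of its change in bond order. Along the path C9-C6 lags behind C1-N2.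

And the two bonds that survive? The saddle point has a C9-C1 bond order of 1.35 at the transition state and an N2-C6 bond order of 1.50.

Which bond carries the motion across the saddle point? C9-C6 makes up 81% of the stretching of the two breaking bonds in the imaginary mode, and C1-N2 makes up 19% of the stretching of the two breaking bonds in the imaginary mode.

Where does the charge go as the bond between C1 and N2 opens? The calculation assigns a charge of -0.22 e on N2 at the reactant end of the path and a charge of -0.45 e on N2 at the transition state. Its former partner has a charge of -0.14 e on C1 at the reactant end of the path and a charge of -0.07 e on C1 at the transition state.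

Where between the ring and the products does this structure lie? On average the two breaking bonds stand at 64% of their change in bond order at the transition state, and the saddle point is late.

How high is the pass, and where does the step end? The setting, unless another is named: electronic energy, ωB97M-V/def2-TZVP//B3LYP-D3(BJ)/def2-SVP, the gas phase, with a barrier measured from the reactant at its lowest located minimum. Reaching the saddle point from the ring takes a barrier of 57.6 kcal/mol at ωB97M-V/def2-TZVP//B3LYP-D3(BJ)/def2-SVP in the gas phase, in electronic energy, above the reactant at its lowest located minimum. The step ends with a reaction energy of 18.6 kcal/mol at ωB97M-V/def2-TZVP//B3LYP-D3(BJ)/def2-SVP in the gas phase, in electronic energy, between the separate, relaxed molecules of the two sides.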